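`C[Si:5](C)(C)[CH2:6][C:3](Oc1ccccc1)=[O:1]>>C[Si:5](C)(C)[O:1][C:3](Oc1ccccc1)=[CH2:6]`

`C[Si:5](C)(C)[CH2:6][C:3](C1CC1)=[O:1]>>C[Si:5](C)(C)[O:1][C:3](C1CC1)=[CH2:6]`

Each of the two reactions drawn here, read from left to right, is a 1,3-shift of a silyl group from carbon to oxygen.

The single change between the two structures is the group on C3: a phenoxy group in the phenoxy member, a cyclopropyl group in the cyclopropyl member. The phenoxy member is a phenyl ester of trimethylsilylacetic acid, the cyclopropyl member a ketone. Both molecules share a chain running from silicon through a methylene carbon to a carbonyl group: Si5 bears three methyl groups and is bonded to C6, C6 is bonded to C3, and C3 is joined to O1 by a double bond. In both reactions the Si5-O1 bond forms and the Si5-C6 bond breaks, which carries the trimethylsilyl group from C6 to O1. In the same step C6-C3 rises to a double bond and C3-O1 drops to a single bond. The varied group is bonded directly to C3, the middle atom of the chain C6-C3-O1, whose two bonds in that chain change order. The phenoxy group is attached through its oxygen atom, the cyclopropyl group through a ring carbon. Each group keeps all of its own bonds. The phenyl ring has six atoms, the cyclopropyl ring three. Each product has a terminal methylene group, C6, doubly bonded to C3, which carries the silylated oxygen O1 and the varied group: a silyl ketene acetal from the phenoxy member, a silyl enol ether from the cyclopropyl member.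

Each structure is the one optimised in the gas phase, with the solvent model added by a single-point calculation; electronic energy and the level B3LYP-D3(BJ)/def2-SVP apply to every barrier here; the zero of both barriers is the reactant at its lowest located minimum; two barriers that lie 1.0 kcal/mol or less apart count as too close to call.

The barriers in the gas phase are 40.4 kcal/mol for the phenoxy member and 34.1 kcal/mol for the cyclopropyl member: the cyclopropyl member has the lower barrier, by 6.3 kcal/mol.

In a conductor-like polarizable continuum model of acetonitrile, the phenoxy member has a barrier of 42.2 kcal/mol and the cyclopropyl member one of 35.9 kcal/mol; the cyclopropyl member's is the lower by 6.3 kcal/mol.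

The barriers move by +1.8 kcal/mol for the phenoxy member and by +1.8 kcal/mol for the cyclopropyl member between the gas phase and the conductor-like model of acetonitrile: taken as the cyclopropyl member's barrier less the phenoxy member's, the gap is -6.3 kcal/mol before the change and after, the same to the tenth.

Over 196 counted pairs, made of 185 reactions of this class, 0.8 kcal/mol is the median size of a barrier's move and 0.5 kcal/mol that of a gap's; eight of ten gaps move by 0.9 kcal/mol or less; counted over the 127 pairs whose gap is called in the gas phase: the same order in the conductor-like model of acetonitrile in 114, the other order in none, too close to call in 13; this pair is among those counted.

For a further pair of this class, the gap in the conductor-like model of acetonitrile is usually found within 0.9 kcal/mol of the gap in the gas phase; a single barrier moves further, though by less than twice as much: 0.8 kcal/mol in the median against 0.5 kcal/mol; these numbers are on the change of medium alone, not on how true the continuum model is.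

For this pair the gap's move is 0.0 kcal/mol: within the 0.9 kcal/mol that covers eight cases of ten; and the order stands: the lower barrier is the cyclopropyl member's in the gas phase and in the conductor-like model of acetonitrile.

How often such an estimate holds was counted on some computed cases of the class; for further cases it may hold less often.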